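`CC(=O)[C:8]#[N+:6][O-:1].O=[N+]([O-])/[CH:3]=[CH:2]/C1CC1`

Before any number is trusted, it has to be clear which atoms are in play. The bonds change in a ring of five atoms: O1, N6 and C8 from `CC(=O)[C:8]#[N+:6][O-:1]`, and C2 and C3 from `O=[N+]([O-])/[CH:3]=[CH:2]/C1CC1`. In the nitrile oxide, C8 carries the acetyl group and is triply bonded to N6, which bears the formal positive charge; O1 at the end bears the negative one. In the alkene, C3 carries the nitro group and C2 carries the cyclopropyl ring. The product is `CC(=O)[C:8]1=[N:6][O:1][C@@H:3]([N+](=O)[O-])[C@@H:2]1C1CC1`.

What must happen can be read from the drawings. C8-C2 forms. O1-C3 forms. The triple bond C8-N6 drops to a double bond, and the double bond C2-C3 drops to a single bond. With that, the five atoms are joined into a ring as drawn in the product, with the nitro group on the carbon next to oxygen.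

The drawings leave several things open. Do the two new bonds change together, or one after the other? Where on the path does the transition state lie? How high is the barrier?

A word on how far a bond has changed needs a measure, and here bond orders are Wiberg bond orders in the IAO basis. An energy needs a convention as well: the level is B3LYP-D3(BJ)/def2-SVP in the gas phase and the energies are given in electronic energy, unless something else is named; a barrier is counted from the complex of the two partners.

Now the path, starting from the reactant end. The thing to look at on the climb is the pair of gaps across which the two partners face each other, the one at C8 and C2 and the one at O1 and C3. In the calculation, 25% into the stretch of the path in which the bonds change, the electronic energy at B3LYP-D3(BJ)/def2-SVP in the gas phase stands at 17.4 kcal/mol above the complex of the two partners; C8-C2 is 2.19 Å long (bond order 0.24), O1-C3 is 2.47 Å long (0.13).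

Is this point already the top? As computed, the transition state comes at 32% of the stretch of the path in which the bonds change. What does a chemist call such a position? Judged by how far the bond changes have come, the transition state is early.

The height of that top is the next thing to know. The path's own top gives a barrier in electronic energy above the complex of the two partners at B3LYP-D3(BJ)/def2-SVP in the gas phase that comes to 17.9 kcal/mol. A sceptic asks whether a second method on the same geometry moves that figure, and the answer is a barrier in electronic energy above the complex of the two partners at ωB97M-V/def2-TZVP//B3LYP-D3(BJ)/def2-SVP in the gas phase that comes to 19.7 kcal/mol.

Then the question of sequence, which one point cannot settle alone. Followed over the whole stretch, along the path O1-C3 lags behind C8-C2. Does this lag mean a stop on the way, a species that rests between the two closures? The path runs in one stage.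

What remains is the product end. There the things to check are whether both gaps have closed to the lengths of ordinary bonds, and where the energy stands against the complex of the two partners. The optimised path has this: 98% into the stretch of the path in which the bonds change, the electronic energy at B3LYP-D3(BJ)/def2-SVP in the gas phase stands at 24.6 kcal/mol below the complex of the two partners; C8-C2 is 1.54 Å long (bond order 0.96), O1-C3 is 1.54 Å long (0.89).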